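In `CC(=O)[C:8]#[N+:9][S-:7].C1CC[C:2](=[O:1])C1>>CC(=O)[C:8]1=[N:9][S:7][O:1][C:2]12CCCC2`, which bonds have to be made and broken, and what margin belongs on a further step of its class?

C8-C2 and S7-O1 have to be made, and no connection between two atoms has to be broken: C8-N9 goes from a triple to a double bond, and C2-O1 drops to a single bond. The step drawn here, read from left to right, is a 1,3-dipolar cycloaddition of a nitrile sulfide to a carbonyl group. This way round is one of two ways in which these two partners could add; calculation alone does not settle which way such partners take in an experiment.

The left side holds two molecules. One is `CC(=O)[C:8]#[N+:9][S-:7]`, an open chain in which an acetyl group sits on C8, C8 is triply bonded to N9, and N9 is singly bonded to S7; N9 carries a positive formal charge and S7 a negative one. The other is the ketone cyclopentanone, `[O:1]=[C:2]1CCCC1`, whose ring carbon C2 bears the carbonyl oxygen O1 and is joined to two ring methylene groups. The right side holds one molecule free of formal charges, `CC(=O)[C:8]1=[N:9][S:7][O:1][C:2]12CCCC2`. Its new five-membered ring consists of C8, N9, S7, O1 and C2. The acetyl group stands on C8, and C2 is a spiro centre, shared by the new ring and the carbocycle of the ketone.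

The geometries come from B3LYP-D3(BJ)/def2-SVP and stay the same at both levels; the energies are electronic, in the gas phase; a reaction energy is the difference between the separate, relaxed molecules of the two sides. From B3LYP/def2-SVP to B3LYP-D3(BJ)/def2-SVP this step's reaction energy goes from -9.2 kcal/mol to -18.3 kcal/mol: the reaction energy shifts by -9.1 kcal/mol. Within the class, over 63 counted steps, the shift has a median of -7.3 kcal/mol, eight of ten from -9.4 kcal/mol to -5.6 kcal/mol; this step is not among those counted; it lies inside that span. For a further step in this class, the reaction energy at B3LYP-D3(BJ)/def2-SVP is estimated as the one at B3LYP/def2-SVP less 7.3 kcal/mol; 2.1 kcal/mol is the margin, that span's farthest reach from its median; that margin is on the change of level alone. For this step the rule yields -9.2 kcal/mol less 7.3 kcal/mol, that is -16.5 kcal/mol, where B3LYP-D3(BJ)/def2-SVP gives -18.3 kcal/mol, a gap of 1.8 kcal/mol, inside the margin. B3LYP-D3(BJ)/def2-SVP puts this step's reaction energy too high: on the same geometries ωB97M-V/def2-TZVP gives -29.9 kcal/mol.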